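Two bonds have to be made in `C/[C:8](C(=O)C(F)(F)F)=[S+:3]\[O-:1].FC(F)(F)[C:2]#[CH:6]>>C[C@:8]1(C(=O)C(F)(F)F)[S:3][O:1][C:2](C(F)(F)F)=[CH:6]1`: C8-C6 and O1-C2. On the left, C8 carries a methyl group and a trifluoroacetyl group and is doubly bonded to S3; S3 bears a formal positive charge and is bonded to O1, which bears a formal negative charge. The partner is an alkyne: C2 bears the trifluoromethyl group and C6 bears a hydrogen atom. C6 goes to C8, the carbon bonded to S3, and C2, the carbon with the trifluoromethyl group, goes to O1. On the right, C8-S3 drops to a single bond, and C6-C2 is a double bond where the left side draws a triple bond. C8, S3, O1, C2 and C6 are joined in one ring, with S3 bonded to C8 and O1, and with O1 between S3 and C2. The charges on S3 and O1 are gone, and C8 keeps its methyl and trifluoroacetyl groups.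

As drawn, from left to right, this step is a 1,3-dipolar cycloaddition of a sulfine (a thiocarbonyl oxide) to an alkyne. This sulfine has two forms, and this step starts from the one with the larger group on carbon across from the oxygen; its barrier and reaction energy count from that form alone.

Unless something else is named, an energy here is an electronic energy at B3LYP-D3(BJ)/def2-SVP in the gas phase and a barrier is counted from the complex of the two partners. By bond order is meant the Wiberg bond order in the IAO basis, by charge the IAO charge. The pairs to watch are C8 with C6 and O1 with C2: once 1% of the stretch of the path in which the bonds change lies behind, the electronic energy at B3LYP-D3(BJ)/def2-SVP in the gas phase has come to 11.8 kcal/mol above the complex of the two partners; C8-C6 measures 2.67 Å (bond order 0.05), O1-C2 measures 2.48 Å (0.06). Where does the transition state lie? The transition state comes at 39% of the stretch of the path in which the bonds change. How far have the two forming bonds come at that point? Early or late is judged here by the bond orders: on average the two forming bonds have come 31% of their way at the transition state (early under 40%, late over 60%), which makes it early; the place on the way, in per cent of the stretch, is a second measure. The reacting atoms in the transition state form a ring of five atoms, and the structure is s-cis: the non-reacting carbonyl group on C8 has its oxygen on the same side of its bond to C8 as the double bond C8-S3. How high does the transition state stand above the complex of the two partners? The calculation gives a barrier of 21.3 kcal/mol at B3LYP-D3(BJ)/def2-SVP in the gas phase, in electronic energy, above the complex of the two partners and, beside it, a barrier of 28.8 kcal/mol at ωB97M-V/def2-TZVP//B3LYP-D3(BJ)/def2-SVP in the gas phase, in electronic energy, above the complex of the two partners.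

The next atoms to look at are again C6 and C2, with C8 and O1 as their partners: once 50% of the stretch of the path in which the bonds change lies behind, the electronic energy at B3LYP-D3(BJ)/def2-SVP in the gas phase has come to 19.2 kcal/mol above the complex of the two partners; C8-C6 measures 2.14 Å (bond order 0.47), O1-C2 measures 1.95 Å (0.48). The point at 50% of that stretch is not the path's end: its energy stands 71.7 kcal/mol above the minimum at the product end of the path. For the whole step, the calculation finds a -52.5 kcal/mol reaction energy at B3LYP-D3(BJ)/def2-SVP in the gas phase, in electronic energy, between the minima at the two ends of the path. The def2-SVP basis is too small for the bonds of oxidised sulfur. On the same geometries the more reliable ωB97M-V/def2-TZVP gives this step a reaction energy of -45.9 kcal/mol.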